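Notes on this step. The forecaster saw the structures, the bonds that change, the level, the medium and what was asked, and it saw no number from the calculation.

The step as drawn: `COC(=O)C[NH2+:4][BH3-:9].C[C:5](CC(F)(F)F)=[O:1]>>COC(=O)C[NH:4][BH2:9].C[C@@H:5](CC(F)(F)F)[OH:1]`. As drawn, from left to right, this step is a transfer of two hydrogens from an amine borane to a carbonyl group. Partner A is `[BH3-:9][NH2+:4]CC(=O)OC`, which bears H9, N4, H4 and B9, and partner B is `C[C:5](=[O:1])CC(F)(F)F`, which bears O1 and C5.

Reading the drawing: B9 is bonded to N4, and N4 carries a methylene that leads to the ester group. C5 carries a methyl group, the carbonyl oxygen O1 and a methylene that leads to the trifluoromethyl group. H9 leaves B9 for C5, and H4 leaves N4 for O1.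

The forecaster reasoned that the trifluoromethyl group one carbon away from C5 would make C5 a better hydride acceptor and lower the barrier. The forecaster argued that the ester group near N4 would make the proton on nitrogen more acidic and the hydrogen on boron less hydridic. The forecaster concluded that these effects would partly cancel in the barrier. For the geometry, B9-H9 was expected to be clearly stretched at the transition state. H4-O1 was expected to be still long there, a bond forming and unfinished. The forecaster pictured one transfer advanced and the other lagging. The forecaster concluded that the transition state would be central overall.

Now the calculation, starting on boron. The path opens with B9-H9 measuring 1.23 Å at the reactant end of the path. The transition state has B9-H9 measuring 1.38 Å at the transition state. On this bond, the forecast of 1.38 Å for B9-H9 is exactly the calculated value and counts as a hit.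

Next is the oxygen side. The path closes with H4-O1 measuring 0.97 Å at the product end of the path. The optimised transition state has H4-O1 measuring 1.36 Å at the transition state. The forecast of 1.55 Å for H4-O1 is 0.19 Å longer than the calculated value.

Now the height of the climb. The setting, unless another is named: electronic energy, ωB97M-V/def2-TZVP//B3LYP-D3(BJ)/def2-SVP, the gas phase, with a barrier measured from the complex of the two partners. The barrier in electronic energy above the complex of the two partners in the gas phase, always with the saddle point and the minima on both sides as optimised at B3LYP-D3(BJ)/def2-SVP, comes to 14.5 kcal/mol at B3LYP-D3(BJ)/def2-SVP, 17.3 kcal/mol at B3LYP-D3(BJ)/6-31G(d), 16.8 kcal/mol at M06-2X/def2-TZVP, 16.3 kcal/mol at ωB97X-D/def2-SVP and 18.8 kcal/mol at ωB97M-V/def2-TZVP. The blind forecast of 19.0 kcal/mol for the barrier in electronic energy above the complex of the two partners at ωB97M-V/def2-TZVP//B3LYP-D3(BJ)/def2-SVP in the gas phase lies 0.2 kcal/mol over the calculated value and counts as a hit. For the step as a whole, the calculation gives a -16.0 kcal/mol reaction energy at ωB97M-V/def2-TZVP//B3LYP-D3(BJ)/def2-SVP in the gas phase, in electronic energy, between the minima at the two ends of the path.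

That leaves the electronic side and the look of the transition state. By bond order is meant the Wiberg bond order in the IAO basis, by charge the IAO charge, at B3LYP-D3(BJ)/def2-SVP. Start with the frontier orbitals of the two partners: the gap from the HOMO of partner B to the LUMO of partner A at B3LYP-D3(BJ)/def2-SVP, 6.8 eV, is larger than the gap from the HOMO of partner A to the LUMO of partner B at B3LYP-D3(BJ)/def2-SVP, 6.4 eV. The charge between the two molecules comes next: partner A has given up 0.28 e of charge at the transition state, and partner B has taken up 0.28 e of charge at the transition state. Atom by atom, the boron end of the hydrogen shift has -0.36 e on B9 at the reactant end of the path and -0.16 e on B9 at the transition state. The carbon end has 0.41 e on C5 at the reactant end of the path and 0.31 e on C5 at the transition state.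

Last come the four bonds, taken one by one. B9-H9 stands at 50% of its change in bond order, and H9-C5 stands at 47% of its change in bond order. H4-N4 stands at 31% of its change in bond order, and H4-O1 stands at 35% of its change in bond order. Across all of them, on average the four forming and breaking bonds stand at 41% of their change in bond order. As to the character of this saddle point, the blind forecast that the transition state would be central holds: this is a central transition state.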